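The azide `N#Cc1ccc([N:9]=[N+:4]=[N-:1])cc1` bears a cyanophenyl ring on N9, with the cyano group para to that nitrogen. N4 sits in the middle of the chain and carries the formal positive charge, while the terminal N1 carries the formal negative charge and has no substituent. The alkyne `C[C:6]#[CH:2]` has a methyl group on C6 and a hydrogen on C2. Each molecule has two unlike ends, and they can meet in two ways. On the substituted carbon at substituted nitrogen path, `N#Cc1ccc([N:9]=[N+:4]=[N-:1])cc1.C[C:6]#[CH:2]>>C[c:6]1[n:9](-c2ccc(C#N)cc2)[n:4][n:1][cH:2]1`, the new bonds are N9-C6 and N1-C2. Its product `C[c:6]1[cH:2][n:1][n:4][n:9]1-c1ccc(C#N)cc1` has a five-membered ring that runs C6, N9, N4, N1, C2, with the methyl-bearing carbon bonded to the aryl-bearing nitrogen. On the substituted carbon at terminal nitrogen path, `N#Cc1ccc([N:9]=[N+:4]=[N-:1])cc1.C[C:6]#[CH:2]>>C[c:6]1[n:1][n:4][n:9](-c2ccc(C#N)cc2)[cH:2]1`, the new bonds are N9-C2 and N1-C6. The ring of its product `C[c:6]1[cH:2][n:9](-c2ccc(C#N)cc2)[n:4][n:1]1` runs C6, N1, N4, N9, C2, with the methyl-bearing carbon bonded to the terminal nitrogen. Two bonds form on each path, and the cyano group stays on the aryl ring in both products.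

The forecaster reasoned that the cyano group would pull electron density out of the azide and lower its empty orbital. Electrons should then flow from the alkyne into the azide. N9 was expected to accept most strongly, on the mistaken premise that it would carry the largest share of that orbital, which in an azide is larger on the terminal nitrogen, N1. The forecaster judged that the methyl group would be a weak donor and that C2 would be the readier donor end of the alkyne. Pairing N9 with C2 should then leave C6 to close onto N1. The methyl group was also expected to come alongside the cyanophenyl ring when C6 approaches N9, at some cost to that transition state. The forecaster argued that in the other orientation the methyl group would stay clear of the aryl ring. The forecaster expected that the substituted carbon at terminal nitrogen path would have the lower barrier.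

The setting, unless another is named: electronic energy, ωB97M-V/def2-TZVP//B3LYP-D3(BJ)/def2-SVP, the gas phase, with a barrier measured from the separated molecules. The blind forecast that the substituted carbon at terminal nitrogen path would have the lower barrier does not hold: the barrier in electronic energy above the separated molecules at ωB97M-V/def2-TZVP//B3LYP-D3(BJ)/def2-SVP in the gas phase on the substituted carbon at terminal nitrogen path, 20.6 kcal/mol, and that on the substituted carbon at substituted nitrogen path, 20.0 kcal/mol, are about the same.

The geometry of the two saddle points comes next, one path at a time. Bond orders are Wiberg bond orders in the IAO basis, at B3LYP-D3(BJ)/def2-SVP. At the transition state of the substituted carbon at substituted nitrogen path, the reacting atoms form a ring of five atoms, and N1-C2 at the transition state of the substituted carbon at substituted nitrogen path, 2.05 Å, is shorter than N9-C6, 2.32 Å. In bond-order terms, N9-C6 has covered 19% of the way to its product bond order at the transition state of the substituted carbon at substituted nitrogen path, and N1-C2 has covered 27% of the way to its product bond order.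

The substituted carbon at terminal nitrogen path pairs the same four atoms the other way. N9-C2 at the transition state of the substituted carbon at terminal nitrogen path, 2.24 Å, is longer than N1-C6, 2.12 Å. On the same scale, N9-C2 has covered 21% of the way to its product bond order at the transition state of the substituted carbon at terminal nitrogen path, and N1-C6 has covered 24% of the way to its product bond order. At the transition state of the substituted carbon at terminal nitrogen path, N1-C6 and N9-C2 are about equally far along. Seen as a pair, the transition state is early in both paths.

Now the two barriers stand side by side: the barrier in electronic energy above the separated molecules at ωB97M-V/def2-TZVP//B3LYP-D3(BJ)/def2-SVP in the gas phase of the substituted carbon at substituted nitrogen path and that of the substituted carbon at terminal nitrogen path lie 0.6 kcal/mol apart, which counts as about the same. The substituted carbon at substituted nitrogen path and the substituted carbon at terminal nitrogen path lie too close to name a winner.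

Each path ends at its own ring, built from the same atoms in a different sequence. At that end of the reaction, the reaction energy in electronic energy between the separate, relaxed molecules of the two sides at ωB97M-V/def2-TZVP//B3LYP-D3(BJ)/def2-SVP in the gas phase on the substituted carbon at terminal nitrogen path, -70.1 kcal/mol, and that on the substituted carbon at substituted nitrogen path, -69.3 kcal/mol, are about the same. The level used for the geometries supplies a second pair of barriers: the barrier in electronic energy above the separated molecules at B3LYP-D3(BJ)/def2-SVP in the gas phase on the substituted carbon at terminal nitrogen path, 14.5 kcal/mol, and that on the substituted carbon at substituted nitrogen path, 13.8 kcal/mol, are about the same.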